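`CC[c:8]1o[cH:4][cH:3][cH:2]1.N#C[C:6]#[C:1]C#N>>CC[C@:8]12O[C@H:4]([CH:3]=[CH:2]1)[C:1](C#N)=[C:6]2C#N`

`c1ccc(-[c:8]2o[cH:4][cH:3][cH:2]2)cc1.N#C[C:6]#[C:1]C#N>>N#C[C:6]1=[C:1](C#N)[C@H:4]2O[C@:8]1(c1ccccc1)[CH:2]=[CH:3]2`

Taken from left to right as drawn, the one reaction is a Diels-Alder reaction with an alkyne as the dienophile and so is the other.

The ethyl member and the phenyl member share one partner on the left-hand side: an alkyne whose triple bond C6-C1 carries a cyano group on each carbon. The other partner on that side is a furan in both cases. C8 and C4 are the two ring carbons bonded to the ring oxygen, and C2 and C3 complete the ring, with C8-C2 and C3-C4 drawn as double bonds and C2-C3 as a single bond. The right-hand side of each member is one bridged bicyclic molecule. It has two bonds that the left-hand side lacks: C8-C6 and C4-C1. These close a six-membered ring of C8, C6, C1, C4, C3 and C2, with the oxygen as a bridge between C8 and C4. No pair of atoms loses its bond altogether. C8-C2 drops to a single bond, C3-C4 drops to a single bond, C2-C3 rises to a double bond, and C6-C1 is a double bond on the right-hand side. The one change from member to member is the group on C8: an ethyl group in the ethyl member, a phenyl group in the phenyl member. On the left-hand side that group sits directly on C8, next to the ring oxygen. On the right-hand side it sits directly on C8 again, and C8 is now bonded to C6 as well. The group therefore stands on an atom whose bonds change.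

Only the medium changes; the reaction energies stay electronic and at B3LYP-D3(BJ)/def2-SVP; reaction energies are ranked with their signs, the more negative being the lower, and not ranked at 1.0 kcal/mol or less apart; one definition serves both members: right-hand side less left-hand side, taken between the separate, relaxed molecules of the two sides; the four numbers rest on the structures optimised in the gas phase. In the gas phase the ethyl member shows a reaction energy of -17.2 kcal/mol, the phenyl member one of -11.7 kcal/mol; the two differ by 5.5 kcal/mol, with the ethyl member the lower. Taken in a conductor-like polarizable continuum model of toluene, the reaction energy is -18.8 kcal/mol in the ethyl member's case and -13.1 kcal/mol in the phenyl member's: the ethyl member is lower in reaction energy by 5.7 kcal/mol. Run the phenyl member's reaction forwards and the ethyl member's backwards, on paper: the energy of that exchange is the phenyl member's reaction energy less the ethyl member's. On going from the gas phase to the conductor-like model of toluene the reaction energy of the ethyl member shifts by -1.6 kcal/mol, the one of the phenyl member by -1.4 kcal/mol; with its sign, the difference is +5.5 kcal/mol before and +5.7 kcal/mol after the change, 0.2 kcal/mol apart. From 89 reactions of this class 67 pairs were formed and counted: this change of medium shifts a reaction energy by 0.6 kcal/mol and the difference within a pair by 0.2 kcal/mol, median sizes; in eight pairs out of ten the difference changes by at most 0.5 kcal/mol; ranking is possible in the gas phase for 53 pairs: in the conductor-like model of toluene the ranking comes out the same in 48, opposite in none, too close to call in 5; that count includes this pair. On a further pair from this class, no correction is applied: the difference in the gas phase is taken over in the conductor-like model of toluene, and eight times out of ten that misses by 0.5 kcal/mol or less; of the 53 ranked pairs the ranking survives in 48; the 0.2 kcal/mol of a difference compares with 0.6 kcal/mol for a reaction energy on its own: at least double; what is measured is the change of medium, not the error of the continuum model. For this pair the rule is off by 0.2 kcal/mol, a miss within the 0.5 kcal/mol that covers eight pairs in ten; in the gas phase as in the conductor-like model of toluene, the lower reaction energy belongs to the ethyl member.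

How often such an estimate holds was counted on some computed cases of the class; for further cases it may hold less often.

With the geometries unchanged, a better level, ωB97M-V/def2-TZVP, gives gas-phase reaction energies of -23.9 kcal/mol for the ethyl member and -20.1 kcal/mol for the phenyl member.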